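Question: follow the step `[CH:1]#[N+:3][CH2-:2].CC/[CH:6]=[N:5]/C>>CC[C@@H:6]1[CH:1]=[N:3][CH2:2][N:5]1C` along its path from the reactant end to the product end.

The answer begins with the structures. In `[CH:1]#[N+:3][CH2-:2]`, C1 carries one hydrogen and is triply bonded to N3. N3 carries no hydrogen, bears the formal positive charge and stands between C1 and C2. C2 is a methylene end and bears the formal negative charge. The three atoms C1, N3 and C2 thus form a chain with a carbon at each end. In `CC/[CH:6]=[N:5]/C`, C6 carries an ethyl group and one hydrogen and is double bonded to N5, and N5 carries a methyl group. As drawn, from left to right, this step is a 1,3-dipolar cycloaddition of a nitrile ylide to an imine.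

The labels say which atoms meet: C1 meets C6, and C2 meets N5. Two bonds form, C1-C6 and C2-N5, while C1-N3 drops to a double bond and C6-N5 drops to a single bond. The ethyl group stays on C6 and the methyl group stays on N5. The ring in `CC[C@@H]1C=NCN1C` has five members, and that structure carries no formal charges.

Two conventions come next. What follows is electronic energy at B3LYP-D3(BJ)/def2-SVP in the gas phase, with each barrier counted from the complex of the two partners, wherever nothing else is named. Further, by bond order is meant the Wiberg bond order in the IAO basis.

The pairs to watch are C1 with C6 and C2 with N5. In the calculation, 4% of the way along the stretch of the path in which the bonds change, the electronic energy at B3LYP-D3(BJ)/def2-SVP in the gas phase lies 5.7 kcal/mol above the complex of the two partners; C1-C6 measures 2.70 Å (bond order 0.07), C2-N5 measures 2.67 Å (0.05).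

How high is the barrier? The calculation finds a barrier that comes to 10.7 kcal/mol above the complex of the two partners, in electronic energy at B3LYP-D3(BJ)/def2-SVP in the gas phase. Beside it stands a barrier that comes to 11.6 kcal/mol above the complex of the two partners, in electronic energy at ωB97M-V/def2-TZVP//B3LYP-D3(BJ)/def2-SVP in the gas phase.

Where on the path does the transition state lie? The transition state comes at 39% of the stretch of the path in which the bonds change.

How far have the bond changes come there? Judged by how far the bond changes have come at the transition state, 27% on average (under 40% early, over 60% late), the transition state is early; the per cent of the stretch says where it lies on the way, which is another measure.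

Which of the two new bonds has come further at the transition state? C1-C6 and C2-N5 are about equally far along at the transition state.

Do C1-C6 and C2-N5 change together or one after the other? Along the path C1-C6 and C2-N5 change together. The path has a single stage.

The two bonds to look at once more are C1-C6 and C2-N5. On the computed path, 99% of the way along the stretch of the path in which the bonds change, the electronic energy at B3LYP-D3(BJ)/def2-SVP in the gas phase lies 44.7 kcal/mol below the complex of the two partners; C1-C6 measures 1.65 Å (bond order 0.93), C2-N5 measures 1.59 Å (0.94).

The path goes on beyond the point at 99% of that stretch: the energy there is still 9.8 kcal/mol above the minimum at the product end of the path. The step has a reaction energy that comes to -54.5 kcal/mol between the minima at the two ends of the path, in electronic energy at B3LYP-D3(BJ)/def2-SVP in the gas phase.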